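Two groups stand on one carbon of the alkene in the step `[cH:3]1[cH:4][cH:8][n:9][n:2][cH:1]1.COC(=O)[C:7](OC(C)=O)=[CH2:5]>>COC(=O)[C@@:7]1(OC(C)=O)[C@H:1]2[CH:3]=[CH:4][C@H:8]([N:9]=[N:2]2)[CH2:5]1`: C7 bears an acetoxy group, bound through oxygen, and a methyl ester group, bound through its carbonyl carbon, while C5 is a methylene end with two hydrogens and neither group. The step drawn here, read from left to right, is a Diels-Alder reaction of an azine with an alkene. The azine `[cH:3]1[cH:4][cH:8][n:9][n:2][cH:1]1` is a six-membered ring of four carbons and two adjacent nitrogens, and it carries no substituent: each ring carbon holds one hydrogen. C1 stands next to N2 and C3, and C8 stands next to N9 and C4. These two carbons lie opposite each other in the ring, linked through N2 and N9 on one side and through C3 and C4 on the other. The alkene `[CH2:5]=[C:7](OC(C)=O)C(=O)OC` offers the double bond C5-C7, and C7 holds no hydrogen.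

Two bonds form in this step, and each joins one end of the alkene to one of those ring carbons: C8-C5 is a new bond at the methylene end, and C1-C7 is a new bond at the carbon with the two groups. The alkene thus spans the azine ring from C1 to C8. C5-C7 drops to a single bond, and C5 and C7 become a saturated two-carbon link. Inside the former azine ring, N9-N2 rises to a double bond and C3-C4 rises to a double bond, while C8-N9, N2-C1, C4-C8 and C3-C1 drop to single bonds. No bond breaks as drawn: the ring atoms stay joined in their old sequence, and the bonding between them is redistributed.

The product `COC(=O)[C@:7]1(OC(C)=O)[CH2:5][C@@H:8]2[CH:4]=[CH:3][C@H:1]1[N:2]=[N:9]2` is bicyclic, with C1 and C8 as bridgeheads and three links running between them: N2 and N9 joined by their double bond, C3 and C4 joined by theirs, and C7 and C5. Any two of these links close a six-membered ring. C1 now holds a hydrogen, N2, C3 and C7, and C8 holds a hydrogen, N9, C4 and C5. C7 holds no hydrogen in the product: its neighbours are C1, C5, the acetoxy oxygen and the ester carbon. The acetoxy and methyl ester groups pass through the step unchanged and stay on C7.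

A bond's progress is the share made of its change in Wiberg bond order from end to end of the path; the energies, electronic, in the gas phase, at B3LYP-D3(BJ)/def2-SVP, count from the complex of the two partners. This step's barrier is 29.3 kcal/mol and its reaction energy -1.4 kcal/mol. At the saddle point C8-C5 measures 2.00 Å (bond order 0.49) and C1-C7 measures 2.23 Å (bond order 0.35). The 422 steps of its class, computed alike, have a median of 42% for how far the two forming bonds have come at the saddle point, and eight of ten lie between 39% and 45%; here it is 44% on the mean: this step lies at the upper edge of that span, within a point of its end. Halved at the median of their reaction energies, -5.7 kcal/mol, these steps show a median of 41% at the saddle points of the more downhill half and of 44% in the other half: in this class the bonds have come less far at the saddle points of the more downhill steps; this step is of the less downhill half. Three classes computed alike, in the order of their median reaction energies, each with that median and with the median of how far the bonds have come at its saddle points: 259 steps of the kind a loss of carbon dioxide from a dioxazolone to an isocyanate (the Lossen type): -46.1 kcal/mol, 45%; 109 steps of the kind a transfer of two hydrogens from formic acid to an imine, drawn as one step: -19.2 kcal/mol, 49%; this step's own class, 422 steps: -5.7 kcal/mol, 42%. In this step's class the bonds have come within 3 points of the class's median in eight of ten or more of the steps: so much to allow for on a next step of the class; less far the more downhill that next step is. For steps of this kind the more reliable ωB97M-V/def2-TZVP puts the reaction energy about 6 kcal/mol lower than B3LYP-D3(BJ)/def2-SVP does, which would make it about -7 kcal/mol for this step. At ωB97M-V/def2-TZVP the median reaction energy for this step's class would be about -12 kcal/mol in place of -5.7 kcal/mol.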